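What did the forecaster have to go on? It saw the drawn structures, the bonds that change, the method and the medium, and no number from the calculation. The reactant is `O[C@H]1C[C@]2(CN2)C1`, written with labels as `C1N[C@@]12[CH2:1][C@H:2]([OH:9])[CH2:6]2`. A four-membered carbon ring holds C1, C2 and C6 beside a spiro carbon, which also belongs to a three-membered ring with nitrogen. C2 bears the hydroxyl group, O9 with H9, and C6 bears H6.

What must change between reactant and products? C2-C1 breaks and C1-C6 forms, so the four-membered ring becomes a three-membered one in `[O:9]=[CH:2][C@H:6]1[CH2:1][C@]12CN2`. O9-H9 breaks, C6-H6 breaks, and H9-H6 forms as dihydrogen. The carbon-oxygen bond at C2 is drawn single in the reactant and double in the aldehyde.

How high did the forecaster think the barrier would be? The forecaster reasoned that five bonds changing at once would help one another poorly. It reasoned that closing a small ring next to another small ring should cost energy. The forecaster thought that loss of dihydrogen from an alcohol would be demanding in itself, since the new bond between the hydrogens should form late and the carbonyl should offer small help early on. It reasoned that nothing near the reacting atoms would polarise them strongly. A very high barrier was expected.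

What geometry was expected at the saddle point? The forecaster reasoned that C1 would still be partly attached to C2, so the contact to C6 should be drawn in but remain longer than a full bond. The hydroxyl bond to hydrogen was expected to be clearly stretched as its hydrogen began to pair with the one on C6. The forecaster judged that making and breaking would both be about equally advanced, and it guessed a central transition state.

The data set of Grambow, Pattanaik and Green reports no path followed down from this saddle point; it checked that the motion of the imaginary mode fits the bonds that change. The saddle point and the energies at B97-D3/def2-mSVP are the set's: electronic energies with zero-point energy in the gas phase, each side as the set optimised it, the molecules of a side together as one complex. Ours, at B3LYP-D3(BJ)/def2-SVP on the set's geometries, are the bond orders (Wiberg, IAO basis), the IAO charges and any energy named at that level.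

What does the saddle point look like? The reacting atoms form a ring of six, and the calculation gives H9-H6 at 0.90 Å and C1-C6 at 1.96 Å and C6-H6 at 1.70 Å and C2-C1 at 1.87 Å and O9-H9 at 1.48 Å at the transition state. For reference, the calculation gives an O9-H9 distance of 0.98 Å in the reactant and a C2-C1 distance of 1.56 Å.

How far has each bond come? On the bonds to hydrogen: C6-H6 has made 68% of its change in bond order at the transition state, and O9-H9 has made 65% of its change in bond order. On the new bond between the hydrogens: H9-H6 has made 58% of its change in bond order. On the carbon skeleton: C2-C1 has made 42% of its change in bond order, and C1-C6 has made 33% of its change in bond order. As an overall measure, on average the several forming and breaking bonds stand at 53% of their change in bond order, and the calculation gives a synchronicity of 0.85 at the transition state.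

How high is the saddle point? The calculation gives a barrier above the reactant that comes to 78.3 kcal/mol. For the step as a whole it gives a reaction energy that comes to 12.9 kcal/mol. The way back meets a 65.4 kcal/mol reverse barrier above the products' complex.

What became of each item? On the barrier: the blind forecast of 85.0 kcal/mol for the barrier lies 6.7 kcal/mol over the calculated value. On the new carbon-carbon contact: the blind forecast of 2.00 Å for C1-C6 at the transition state is 0.04 Å longer than the calculated value and counts as a hit. On the hydroxyl bond: the forecast of 1.20 Å for O9-H9 is 0.28 Å shorter than the calculated value. On the position of the saddle point: the blind forecast that the transition state would be central holds: the saddle point is central.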